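Let us begin with the groups around the reacting atoms in `c1(c(F)cc(F)c(Oc2c3[nH]c(=O)[nH]c3ccc2)[c:3]1)N(C[CH:8]=[CH2:5])C(=O)c1cccc(c1)OC(F)(F)F>>[CH2:5]1[CH:8]CN(C(=O)c2cccc(c2)OC(F)(F)F)c2c(cc(F)c([c:3]12)Oc1c2[nH]c([nH]c2ccc1)=O)F`. C3 is the radical carbon of the aryl ring, and it sits between the ring carbon bearing the amide nitrogen and the ring carbon bearing the aryloxy group. Two fluorine atoms sit elsewhere on that ring. The nitrogen carries the benzoyl group and the allyl group, whose terminal methylene is C5, while C8 is the neighbouring alkene carbon. Which bonds change? C5-C3 forms and C5-C8 falls to a single bond, and the product as drawn has its radical centre on C8. What happens here is a closure of a six-membered ring by an aryl radical onto an allyl group.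

The forecaster reasoned that a very reactive aryl radical and a strong new bond should give an early transition state with a long forming bond. It expected the tether to tighten that bond slightly. The forecaster argued that the main cost should be geometric, since the short tether must bring C5 over the radical orbital. It reasoned that rotating the allyl group into position should add to that cost, so it expected a barrier above that of an intermolecular aryl addition.

Now we turn to the transition state. The computed structure shows C5-C3 at 2.39 Å at the transition state, beside C5-C8 of length 1.34 Å at the transition state. On the forming bond, the forecast of 2.30 Å for C5-C3 is 0.09 Å shorter than the calculated value. In the reactant we read C5-C8 at 1.33 Å at the reactant end, and in the product C5-C8 at 1.49 Å at the end of the path beside C5-C3 measuring 1.51 Å at the product end of the path.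

How high is the climb? The zero is the minimum on the reactant side, with gas-phase electronic energy. The neural network potential OrbMol v2 supplied the energies and coordinates. The computation finds a 3.5 kcal/mol barrier. The blind guess of 8.0 kcal/mol for the barrier lies 4.5 kcal/mol over the calculated value. And where does the step finish? We read a reaction energy of -39.1 kcal/mol, from the first minimum to the last. One initial conformer lies behind the barrier. The potential approximates ωB97M-V/def2-TZVPD.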